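`C[C:3]([CH:4]=[CH2:5])=[CH2:8].C1CC1[CH:1]=[O:6]`

Two bonds have to be made here: C5-C1 forms and C8-O6 forms, and nothing is broken outright. The partners are the diene `C=CC(=C)C` and the aldehyde `O=CC1CC1`; with labels the whole change reads `C[C:3]([CH:4]=[CH2:5])=[CH2:8].C1CC1[CH:1]=[O:6]>>C[C:3]1=[CH:4][CH2:5][C@@H:1](C2CC2)[O:6][CH2:8]1`.

What else must shift to pay for the two new bonds? C5-C4 drops to a single bond. C3-C8 drops to a single bond. C1-O6 drops to a single bond. C4-C3 rises to a double bond. The methyl group stays on C3 and the cyclopropyl ring stays on C1, untouched. The product `CC1=CC[C@@H](C2CC2)OC1` holds a ring with one oxygen in it. At the saddle point the reacting atoms form a ring of six atoms, and its shape is exo.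

Before any energy is quoted, a sceptic asks what it is counted from and with what it was obtained. Here barriers are counted from the separated molecules; unless something else is named they are given in electronic energy, in the gas phase, at B3LYP-D3(BJ)/def2-SVP. That is also the level at which the saddle point and the minima on both sides were optimised; every other level named below is a single point on those same geometries.

How far does the barrier of this one saddle point depend on the level chosen? How does the answer differ when only the basis set is exchanged, and how when the whole level is? Take the levels by name, one at a time.

With the other basis set under the starting method, going from B3LYP-D3(BJ)/def2-SVP to B3LYP-D3(BJ)/6-31G(d)//B3LYP-D3(BJ)/def2-SVP, in electronic energy in the gas phase, moves the barrier, counted from the separated molecules, by 0.6 kcal/mol, which counts as about the same.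

What of the second family of levels? Going from B3LYP-D3(BJ)/def2-SVP to M06-2X/6-31G(d)//B3LYP-D3(BJ)/def2-SVP, in electronic energy in the gas phase, raises the barrier, counted from the separated molecules, by 2.5 kcal/mol. For its other member, going from B3LYP-D3(BJ)/def2-SVP to M06-2X/6-311+G(d,p)//B3LYP-D3(BJ)/def2-SVP, in electronic energy in the gas phase, raises the barrier, counted from the separated molecules, by 4.5 kcal/mol.

Two levels remain. Going from B3LYP-D3(BJ)/def2-SVP to ωB97X-D/6-311+G(d,p)//B3LYP-D3(BJ)/def2-SVP, in electronic energy in the gas phase, raises the barrier, counted from the separated molecules, by 5.1 kcal/mol. Finally, going from B3LYP-D3(BJ)/def2-SVP to ωB97M-V/def2-TZVP//B3LYP-D3(BJ)/def2-SVP, in electronic energy in the gas phase, raises the barrier, counted from the separated molecules, by 5.2 kcal/mol.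

Shifts alone give no height, and a reader who meets a barrier in a paper needs the height with its level attached. What are the barriers themselves? The starting point is a barrier in electronic energy above the separated molecules at B3LYP-D3(BJ)/def2-SVP in the gas phase that comes to 26.3 kcal/mol. With the basis set exchanged, the computed value is a barrier in electronic energy above the separated molecules at B3LYP-D3(BJ)/6-31G(d)//B3LYP-D3(BJ)/def2-SVP in the gas phase that comes to 25.8 kcal/mol. The next level has a barrier in electronic energy above the separated molecules at M06-2X/6-31G(d)//B3LYP-D3(BJ)/def2-SVP in the gas phase that comes to 28.8 kcal/mol. Its partner yields a barrier in electronic energy above the separated molecules at M06-2X/6-311+G(d,p)//B3LYP-D3(BJ)/def2-SVP in the gas phase that comes to 30.9 kcal/mol. Then comes a barrier in electronic energy above the separated molecules at ωB97X-D/6-311+G(d,p)//B3LYP-D3(BJ)/def2-SVP in the gas phase that comes to 31.5 kcal/mol. The series closes with a barrier in electronic energy above the separated molecules at ωB97M-V/def2-TZVP//B3LYP-D3(BJ)/def2-SVP in the gas phase that comes to 31.6 kcal/mol.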